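`[CH2:8]=[NH+:9][CH2-:5].COC(OC)[C:1](C)=[CH2:4]`

Two groups sit on C1 of the alkene in each reaction, and only one of them differs. In the first reaction as drawn, `[CH2:8]=[NH+:9][CH2-:5].COC(OC)[C:1](C)=[CH2:4]>>COC(OC)[C@:1]1(C)[CH2:5][NH:9][CH2:8][CH2:4]1`, C1 bears a methyl group and a dimethoxymethyl group, whose two oxygens stand on the carbon attached to C1. In the partner `[CH2:4]=[C:1](C)OC(C)(C)C` the methyl group stays and a tert-butoxy group takes the place of the dimethoxymethyl group, with an oxygen directly on C1. The other alkene carbon, C4, is a bare methylene end in both. The dipole `[CH2:8]=[NH+:9][CH2-:5]` is common to both, its ends C5 and C8 flanking N9. Two bonds form in each reaction, C8-C4 and C5-C1, and a ring of five atoms closes. The varied group sits on an atom that gains a bond, C1.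

From these structures the forecaster reasoned that donation from the dipole into the empty orbital of the alkene would drive the reaction. Whatever lowered that orbital should speed the addition. In the tert-butoxy member the lone pair on oxygen was expected to conjugate into the double bond and raise the empty orbital. That should be a poor match for the dipole. The forecaster argued that the two oxygens of the dimethoxymethyl member would stay out of conjugation with the double bond. That alkene should stay close to an ordinary dialkyl alkene, with an empty orbital lower than that of the enol ether. The forecaster concluded that the dimethoxymethyl member would have the lower barrier and guessed a size for the gap.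

The setting, unless another is named: electronic energy, ωB97M-V/def2-TZVP//B3LYP-D3(BJ)/def2-SVP, the gas phase, with a barrier measured from the separated molecules. The blind forecast that the dimethoxymethyl member would have the lower barrier holds: the barrier in electronic energy above the separated molecules at ωB97M-V/def2-TZVP//B3LYP-D3(BJ)/def2-SVP in the gas phase for the tert-butoxy member, 6.1 kcal/mol, is higher than that for the dimethoxymethyl member, -0.4 kcal/mol. As to the size of the gap, the blind forecast of 3.0 kcal/mol for the gap by which the dimethoxymethyl member would lie below the other, both barriers taken in electronic energy above the separated molecules at ωB97M-V/def2-TZVP//B3LYP-D3(BJ)/def2-SVP in the gas phase, came out 3.5 kcal/mol too small.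

What does the change do to the barrier? In the calculation, the barrier in electronic energy above the separated molecules at ωB97M-V/def2-TZVP//B3LYP-D3(BJ)/def2-SVP in the gas phase of the tert-butoxy member lies 6.5 kcal/mol above that of the dimethoxymethyl member. The barrier in electronic energy above the separated molecules at B3LYP-D3(BJ)/def2-SVP in the gas phase for the tert-butoxy member, 3.5 kcal/mol, is higher than that for the dimethoxymethyl member, -3.0 kcal/mol.

What do the two transition states look like, bond by bond? By bond order is meant the Wiberg bond order in the IAO basis, by charge the IAO charge, at B3LYP-D3(BJ)/def2-SVP. The change stands on C1. The next bond to ask about is C5-C1. C5-C1 at the transition state of the tert-butoxy member, 2.44 Å, is shorter than that bond at the transition state of the dimethoxymethyl member, 2.52 Å. At the methylene end of the alkene, C8-C4 at the transition state of the tert-butoxy member, 2.43 Å, is shorter than that bond at the transition state of the dimethoxymethyl member, 2.49 Å. C8-C4 and C5-C1 are about equally far along at the transition state of the dimethoxymethyl member, and at the transition state of the tert-butoxy member, C8-C4 and C5-C1 are about equally far along. The transition state is early in both members.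

Charges come next, beginning at the carbon that carries the varied group. At that atom, the charge on C1 at the transition state of the dimethoxymethyl member, -0.03 e, is more negative than that at the transition state of the tert-butoxy member, 0.17 e. At the methylene carbon, the charge on C4 at the transition state of the tert-butoxy member, -0.35 e, is more negative than that at the transition state of the dimethoxymethyl member, -0.32 e. The two members are about the same in the charge on C8 and the charge on C5, all at the transition state.

Where does the step end? Each reaction closes its ring, giving `COC(OC)[C@@]1(C)CCNC1` and `CC(C)(C)O[C@]1(C)CCNC1`. The reaction energy in electronic energy between the separate, relaxed molecules of the two sides at ωB97M-V/def2-TZVP//B3LYP-D3(BJ)/def2-SVP in the gas phase for the tert-butoxy member, -66.7 kcal/mol, is higher than that for the dimethoxymethyl member, -72.5 kcal/mol.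

And does the barrier go along with the C5-C1 distance at the transition state?

In this pair the lower barrier in electronic energy above the separated molecules at ωB97M-V/def2-TZVP//B3LYP-D3(BJ)/def2-SVP in the gas phase goes with the longer C5-C1 distance at the transition state.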